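The reactant `C[C:6]1(C)[O:3][CH:9]=[C:4]1c1cc(F)cc(F)c1` is a four-membered ring of one oxygen and three carbons. Two methyl groups sit on C6, which is bonded to O3 and to C4. C4 carries a phenyl ring with two fluorine atoms, each meta to the point of attachment. C9 carries one hydrogen, is bonded to O3 and is joined to C4 by the double bond of the ring. The reacting atoms thus bear quite different groups: a fully substituted carbon on one side of the oxygen and a carbon with one hydrogen on the other.

The reaction as drawn is `C[C:6]1(C)[O:3][CH:9]=[C:4]1c1cc(F)cc(F)c1>>C[C:6](C)=[C:4](c1cc(F)cc(F)c1)[CH:9]=[O:3]`. O3-C6 breaks, and the ring opens. On the right, C4-C6 rises to a double bond, C9-C4 drops to a single bond, and O3-C9 rises to a double bond, which makes C9 an aldehyde carbon. As drawn, from left to right, this step is a four-electron ring opening of a 2H-oxete.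

How high is the saddle point that separates these two structures? From where is that height counted, and what becomes of the number when the level of theory changes on the same geometries?

For these questions, what follows is electronic energy at ωB97M-V/def2-TZVP on geometries from B3LYP-D3(BJ)/def2-SVP in the gas phase wherever nothing else is named, with each barrier counted from the reactant at its lowest located minimum. On that footing, the ring opening has a barrier of 27.8 kcal/mol above the reactant at its lowest located minimum, in electronic energy at ωB97M-V/def2-TZVP//B3LYP-D3(BJ)/def2-SVP in the gas phase.

The path also has a reactant end, and the minimum there is a starting point of its own. That starting point carries a barrier of 27.8 kcal/mol above the minimum at the reactant end of the path, in electronic energy at ωB97M-V/def2-TZVP//B3LYP-D3(BJ)/def2-SVP in the gas phase.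

The second matter is the level of theory. Keeping the geometries and changing the level yields a further set of barriers for this one saddle point. In the calculation, the barrier in electronic energy above the reactant at its lowest located minimum in the gas phase, always with the saddle point and the minima on both sides as optimised at B3LYP-D3(BJ)/def2-SVP, comes to 24.2 kcal/mol at B3LYP-D3(BJ)/def2-SVP, 30.3 kcal/mol at M06-2X/def2-TZVP, 27.5 kcal/mol at ωB97X-D/6-311+G(d,p), 28.0 kcal/mol at ωB97X-D/def2-TZVP and 27.8 kcal/mol at ωB97M-V/def2-TZVP.

Each of the other levels can then be set against the level that supplied the geometries. For the first of them, going from B3LYP-D3(BJ)/def2-SVP to M06-2X/def2-TZVP//B3LYP-D3(BJ)/def2-SVP, in electronic energy in the gas phase, raises the barrier, counted from the reactant at its lowest located minimum, by 6.1 kcal/mol. For the second, going from B3LYP-D3(BJ)/def2-SVP to ωB97X-D/6-311+G(d,p)//B3LYP-D3(BJ)/def2-SVP, in electronic energy in the gas phase, raises the barrier, counted from the reactant at its lowest located minimum, by 3.3 kcal/mol. For the third, going from B3LYP-D3(BJ)/def2-SVP to ωB97X-D/def2-TZVP//B3LYP-D3(BJ)/def2-SVP, in electronic energy in the gas phase, raises the barrier, counted from the reactant at its lowest located minimum, by 3.8 kcal/mol.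

Where does the step lead? The ring opening has a -18.4 kcal/mol reaction energy between the minima at the two ends of the path, in electronic energy at B3LYP-D3(BJ)/def2-SVP in the gas phase. It also has a -16.0 kcal/mol reaction energy between the minima at the two ends of the path, in electronic energy at ωB97M-V/def2-TZVP//B3LYP-D3(BJ)/def2-SVP in the gas phase.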